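The case concerns a short open chain in which every reacting atom carries a substituent. The reaction as drawn is `C[C:8](=[C:7](C)C)/[C:1](N)=[N:3]/N>>C[C:8]1=[C:1](N)[N:3](N)[C:7]1(C)C`. Two methyl groups sit on C7, and one methyl group sits on its double-bond partner C8. C8 is joined by a single bond to C1, which bears an amino group, and C1 is joined by a double bond to N3, which bears a second amino group. The reactant therefore holds two double bonds separated by one single bond, in the sequence C7, C8, C1, N3.

Setting the two sides against each other gives the changes that the step requires. C7-N3 is the new bond, and it is the one bond that forms. C8-C7 drops to a single bond, C1-N3 drops to a single bond, and C1-C8 rises to a double bond. No bond breaks. The product as drawn contains a four-membered ring of three carbon atoms and one nitrogen atom, with one double bond inside the ring. C7 ends as a ring carbon bearing both its methyl groups, and N3 ends with three single bonds, to C1, to C7 and to its amino nitrogen.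

From the structures one would expect the following. The forecaster judged the step to be an electrocyclic closure of a four-electron chain. It reasoned that one new bond with nothing broken would mean a single transition state and no intermediate, so one continuous stage was expected. The forecaster thought the energy balance unfavourable, with a conjugated chain traded for a small ring. It argued that a strongly uphill step should have a transition state resembling the product, and that the ring should be largely formed there, so a late transition state was expected. It argued that the twist required for a thermal four-electron closure would cost conjugation. The forecaster judged closures of this type to be among the hardest concerted pericyclic steps, and it inferred its figure for the barrier from that.

The calculation supplies a path to set beside this reasoning. Energies are given in electronic energy at B3LYP-D3(BJ)/def2-SVP in the gas phase, unless something else is named, and a barrier is counted from the minimum at the reactant end of the path. The distance to follow along that path is the gap between C7 and N3, the two atoms that the new bond joins, and its bond order goes with it. By bond order is meant the Wiberg bond order in the IAO basis, by charge the IAO charge.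

Start at the opening of the stretch in which the bonds change, and look at the separation of C7 from N3. 1% into the stretch of the path in which the bonds change, the electronic energy at B3LYP-D3(BJ)/def2-SVP in the gas phase stands at 18.0 kcal/mol above the minimum at the reactant end of the path; C7-N3 is 2.55 Å long (bond order 0.10). The next place to look is further up the profile, at the same pair of atoms. 60% into that stretch the energy stands at 37.2 kcal/mol; C7-N3 is 2.07 Å long (bond order 0.48). At 60% of that stretch the path is not yet at its end: the energy there lies 17.9 kcal/mol above the minimum at the product end of the path. The step carries a 19.3 kcal/mol reaction energy in electronic energy between the minima at the two ends of the path at B3LYP-D3(BJ)/def2-SVP in the gas phase.

Where on this stretch does the transition state lie? The transition state comes at 60% of the stretch of the path in which the bonds change. And the new bond? C7-N3 reaches half of its change at 59% of that stretch. On the position of that saddle point, the blind forecast that the transition state would be late does not hold: judged by how far the bond changes have come, the transition state is central.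

The height of the saddle point is the next quantity. The calculation gives a barrier of 37.2 kcal/mol in electronic energy above the minimum at the reactant end of the path at B3LYP-D3(BJ)/def2-SVP in the gas phase. Beside it stands a barrier of 40.1 kcal/mol in electronic energy above the minimum at the reactant end of the path at ωB97M-V/def2-TZVP//B3LYP-D3(BJ)/def2-SVP in the gas phase. The blind forecast of 40.0 kcal/mol for the barrier in electronic energy above the minimum at the reactant end of the path at B3LYP-D3(BJ)/def2-SVP in the gas phase came out 2.8 kcal/mol too high. The blind forecast that the path would run in one stage holds: the path runs in one stage.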